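Exchange one group on a carbon-carbon triple bond, and what becomes of the two bonds that have to form to it? The case is a ring closure, drawn here for the methylthio member: `C[C:1](=[O:8])[CH:7]=[C:9]=[O:6].CS[C:5]#[CH:2]>>CS[c:5]1[o:8][c:1](C)[cH:7][c:9](=[O:6])[cH:2]1`. One partner is `C[C:1](=[O:8])[CH:7]=[C:9]=[O:6]`, a short chain in which C1 carries the oxygen O8, C7 stands in the middle, and C9 carries the oxygen O6. The other partner, `[CH:2]#[C:5]SC`, has its triple bond between C5 and C2, with the methylthio group on C5 and a hydrogen on C2. The trifluoromethyl member starts from the same chain and differs in that one group alone: its partner is `[CH:2]#[C:5]C(F)(F)F`. Two bonds form, O8-C5 and C9-C2, and the product `CSc1cc(=O)cc(C)o1` has a six-membered ring.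

The varied group therefore sits directly on an atom that gains a bond, and next to the other atom of the triple bond, which gains one too. That leaves three questions open. What does the exchange do to the barrier? Which of the two new bonds responds at the transition state, the one at the substituted carbon or the one at its neighbour? And where does each step end?

For the energies, the level is ωB97M-V/def2-TZVP//B3LYP-D3(BJ)/def2-SVP in the gas phase and the energies are given in electronic energy, unless something else is named; a barrier is counted from the separated molecules. Taking the trifluoromethyl member as the point of departure, going from the trifluoromethyl member to the methylthio member lowers the barrier in electronic energy above the separated molecules at ωB97M-V/def2-TZVP//B3LYP-D3(BJ)/def2-SVP in the gas phase by 9.0 kcal/mol, from 22.7 kcal/mol to 13.7 kcal/mol.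

Now the two transition states, where bond orders are Wiberg bond orders in the IAO basis, at B3LYP-D3(BJ)/def2-SVP. The group stands on C5. The bond to ask about next is O8-C5. In the optimised structures, O8-C5 at the transition state of the methylthio member, 2.79 Å, is longer than that bond at the transition state of the trifluoromethyl member, 2.10 Å. Its progress in bond order comes out like this: the share of its change in bond order that O8-C5 has made at the transition state of the methylthio member, 1%, is smaller than that at the transition state of the trifluoromethyl member, 20%.

Then the neighbouring carbon C2 and its new partner C9. The computed geometries give C9-C2 at the transition state of the methylthio member, 2.01 Å, is shorter than that bond at the transition state of the trifluoromethyl member, 2.20 Å. On the scale of bond order, the share of its change in bond order that C9-C2 has made at the transition state of the methylthio member, 33%, is larger than that at the transition state of the trifluoromethyl member, 24%. Holding the two new bonds of one structure against each other, at the transition state of the methylthio member, C9-C2 is further along than O8-C5.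

Where on the path do these structures stand? In the calculation, the transition state is early in both members.

And where does the path end? For the two products, the reaction energy in electronic energy between the separate, relaxed molecules of the two sides at ωB97M-V/def2-TZVP//B3LYP-D3(BJ)/def2-SVP in the gas phase for the trifluoromethyl member, -60.3 kcal/mol, is lower than that for the methylthio member, -56.8 kcal/mol.

A second pair of barriers comes from the functional used for the geometries: the barrier in electronic energy above the separated molecules at B3LYP-D3(BJ)/def2-SVP in the gas phase for the methylthio member, 5.4 kcal/mol, is lower than that for the trifluoromethyl member, 14.7 kcal/mol.

And the C9-C2 distance at the transition state, beside the barrier?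

In this pair the lower barrier in electronic energy above the separated molecules at ωB97M-V/def2-TZVP//B3LYP-D3(BJ)/def2-SVP in the gas phase goes with the shorter C9-C2 distance at the transition state.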